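A methoxy group and a lactone carbonyl group stand next to the two reacting ring carbons in `CO[c:1]1[cH:3][cH:7]c(=O)o[cH:8]1.C[C:6]#[CH:2]>>CO[C:1]1=[CH:3][C@@H:7]2C(=O)O[C@H:8]1[C:6](C)=[CH:2]2`. C7 carries one hydrogen and is bonded to the carbonyl carbon, which has no label. C8 also carries one hydrogen; it is bonded to the ring oxygen and to C1, and C1 bears the methoxy group. On the alkyne, C2 is the terminal carbon with its hydrogen, and C6 is the internal carbon with the methyl group. As drawn, from left to right, this step is a Diels-Alder reaction of a 2-pyrone with an alkyne.

The ring of `CO[c:1]1[cH:3][cH:7]c(=O)o[cH:8]1` has six members, five carbons and one oxygen. Going round it from the carbonyl carbon, the atoms run C7, C3, C1, C8 and then the ring oxygen, which closes back onto the carbonyl carbon. C3 carries one hydrogen. The partner `[CH:2]#[C:6]C` is propyne, a chain of three carbons with its triple bond between C2 and C6.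

Two bonds form. C7-C2 joins the ring carbon beside the carbonyl carbon to the terminal alkyne carbon, and C8-C6 joins the ring carbon beside the ring oxygen to the alkyne carbon that bears the methyl group. The drawing has no bond that breaks. Within the old ring, C3-C1 rises to a double bond, while C7-C3 and C1-C8 each drop to a single bond. C2-C6, a triple bond in the alkyne, is a double bond in the product.

The product `CO[C:1]1=[CH:3][C@H:7]2[CH:2]=[C:6](C)[C@@H:8]1OC2=O` is bicyclic. C7 and C8 are its bridgehead carbons, and each keeps its hydrogen. Three bridges of two atoms join them: C3 and C1 with their double bond, C2 and C6 with theirs, and the carbonyl carbon with the ring oxygen, which remain linked as a lactone. The methoxy group stays on C1 and the methyl group on C6. C7 and C8 each carry four different substituents in the product. The new bond C7-C2 has the carbonyl carbon at its ring end and a hydrogen-bearing carbon at its alkyne end, and the new bond C8-C6 has the ring oxygen beside its ring end and the methyl group at its alkyne end.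

A bond's progress is the share made of its change in Wiberg bond order from end to end of the path; the energies, electronic, in the gas phase, at B3LYP-D3(BJ)/def2-SVP, count from the complex of the two partners. The step has a barrier of 22.7 kcal/mol and a reaction energy of -38.0 kcal/mol. The saddle point has C7-C2 at 2.31 Å (bond order 0.30) and C8-C6 at 2.20 Å (bond order 0.33). There the two forming bonds have come 32% of their way on the mean; in its class, 375 steps computed alike, the median is 33% and eight of ten lie between 31% and 34%: this step lies at the lower edge of that span, within a point of its end. Cut in two at their median reaction energy, -32.2 kcal/mol, these steps part so: the more downhill half has its saddle points at a median of 32%, the other half at 34%: in this class the bonds have come less far at the saddle points of the more downhill steps; this step is of the more downhill half. Taken class by class, 167 classes computed alike: the classes' saddle points lie at a median of 26% in the third with the most downhill median reaction energies (-107.9 kcal/mol to -35.0 kcal/mol), 39% in the middle third, 51% in the third at the uphill end (-7.8 kcal/mol to +38.4 kcal/mol); this step's class, at -32.2 kcal/mol, belongs to the middle third; for related steps textbooks know this direction, the more downhill the earlier the saddle point, as the Hammond postulate. Within 2 points of the median of this step's class: there lie eight of ten or more of its steps, and so much a next step of the class has to allow for; less far the more downhill that next step is.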